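Two bonds have to be made in `C/[CH:9]=[N+:2](/C)[O-:7].CO[CH:3]=[CH2:6]>>CO[C@H:3]1[C@@H:9](C)[N:2](C)[O:7][CH2:6]1`: C9-C3 and O7-C6. As drawn, from left to right, this step is a 1,3-dipolar cycloaddition of a nitrone to an alkene. What do you have on the left? The nitrone carries a methyl group and a hydrogen on C9, which is double-bonded to N2; N2 has a methyl group of its own and the formal positive charge, and O7, bonded to N2, has the formal negative charge. The alkene is methyl vinyl ether: C3 bears the methoxy group and one hydrogen, and C6 is a methylene end. What gives way as the new bonds close? C9-N2 drops to a single bond, and C3-C6 drops to a single bond. And on the right? You see a neutral ring of five atoms, O7, N2, C9, C3 and C6, with C3 and C9 as stereocentres. All barriers rest on electronic energies from B3LYP-D3(BJ)/def2-SVP; the structures are the gas-phase ones throughout, and a solvent model is laid on them in single-point calculations; as its zero a barrier has the separated molecules. This step's barrier stands at 21.3 kcal/mol in a conductor-like polarizable continuum model of acetonitrile and at 20.6 kcal/mol in the SMD (solvation model based on density) continuum model of acetonitrile, a shift of -0.7 kcal/mol with the change of model. Across the 513 steps counted in this class, the barrier shifts by a median of -0.6 kcal/mol, in eight of ten steps by -1.0 kcal/mol to -0.1 kcal/mol; this step belongs to those counted and lies within that span. Should a further step of the class come up, the barrier in the SMD model of acetonitrile is estimated as the one in the conductor-like model of acetonitrile less 0.6 kcal/mol; that estimate has a margin of 0.5 kcal/mol, the farthest that the span runs from its median; the margin speaks of the shift alone and leaves open whether either model is right; the margin of this class is larger than half of its median shift (0.5 kcal/mol against 0.6 kcal/mol): in eight of ten counted steps the barrier shifts the same way, by -1.0 kcal/mol at one end and -0.1 kcal/mol at the other. With this step's own numbers the rule reads 21.3 kcal/mol less 0.6 kcal/mol, or 20.7 kcal/mol; in the SMD model of acetonitrile the calculation finds 20.6 kcal/mol; the gap, 0.1 kcal/mol, lies inside the margin; had nothing been taken off, 0.7 kcal/mol would lie between the two. The transition state computed for this step is the exo one; the endo one lies lower in energy.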